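Start by reading the drawing: `CC[N+:4](=[CH2:1])[O-:8].CCC(=O)[C:9](C)=[CH2:3]>>CCC(=O)[C@@:9]1(C)[O:8][N:4](CC)[CH2:1][CH2:3]1`. On the left, C1 is a bare methylene double-bonded to N4, and N4 carries an ethyl group and the negatively charged O8. In the second reactant, C3 is a terminal methylene double-bonded to C9, and C9 carries a methyl group and a propanoyl group. The step drawn here, read from left to right, is a 1,3-dipolar cycloaddition of a nitrone to an alkene. Two bonds form, C1-C3 and O8-C9. C1-N4 and C3-C9 each drop to a single bond. The product has a five-membered ring made of C1, C3, C9, O8 and N4, and C9 ends up bearing O8, C3, the methyl group and the propanoyl group.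

The forecaster reasoned that the acyl group should make the alkene electron-poor and lower the barrier against a plain alkene. The methyl and acyl groups on C9 should then push the barrier back up somewhat at the forming O8-C9 bond. The forecaster expected the trade of two pi bonds for two sigma bonds to make the step strongly downhill. The new quaternary carbon at C9 should temper that a little.

To put numbers on the climb, what follows is electronic energy at ωB97M-V/def2-TZVP on geometries from B3LYP-D3(BJ)/def2-SVP in the gas phase, with each barrier counted from the separated molecules, wherever nothing else is named. The saddle point has a barrier of 6.0 kcal/mol in electronic energy above the separated molecules at ωB97M-V/def2-TZVP//B3LYP-D3(BJ)/def2-SVP in the gas phase. The blind forecast of 16.5 kcal/mol for the barrier in electronic energy above the separated molecules at ωB97M-V/def2-TZVP//B3LYP-D3(BJ)/def2-SVP in the gas phase was 10.5 kcal/mol too high.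

That is one figure for one saddle point, and the same saddle point can be quoted in several other ways, each correct. Zero-point energy is the vibrational energy a molecule keeps even at absolute zero. Counting it gives a barrier of 7.4 kcal/mol in electronic energy with zero-point energy above the separated molecules at ωB97M-V/def2-TZVP//B3LYP-D3(BJ)/def2-SVP in the gas phase. Enthalpy comes in at a barrier of 6.9 kcal/mol in enthalpy above the separated molecules at ωB97M-V/def2-TZVP//B3LYP-D3(BJ)/def2-SVP in the gas phase. Free energy brings the step to a barrier of 20.6 kcal/mol in free energy (harmonic, 1 atm) above the separated molecules at ωB97M-V/def2-TZVP//B3LYP-D3(BJ)/def2-SVP in the gas phase. Handling the low modes after Grimme gives a barrier of 21.0 kcal/mol in free energy (low modes after Grimme, 1 atm) above the separated molecules at ωB97M-V/def2-TZVP//B3LYP-D3(BJ)/def2-SVP in the gas phase. Switching the standard state leaves us with a barrier of 18.7 kcal/mol in free energy (harmonic, 1 M) above the separated molecules at ωB97M-V/def2-TZVP//B3LYP-D3(BJ)/def2-SVP in the gas phase, and with a barrier of 19.1 kcal/mol in free energy (low modes after Grimme, 1 M) above the separated molecules at ωB97M-V/def2-TZVP//B3LYP-D3(BJ)/def2-SVP in the gas phase for the low-mode treatment.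

So far every figure starts from the separated molecules. The two partners can first settle into a complex, and that minimum at the reactant end of the path is a starting point of its own. Measured from that complex, the saddle point has a barrier of 14.8 kcal/mol in electronic energy above the complex of the two partners at ωB97M-V/def2-TZVP//B3LYP-D3(BJ)/def2-SVP in the gas phase. Its free-energy counterpart is a barrier of 16.7 kcal/mol in free energy (harmonic, 1 M) above the complex of the two partners at ωB97M-V/def2-TZVP//B3LYP-D3(BJ)/def2-SVP in the gas phase.

Now to where the step leads. The path ends with a reaction energy of -26.2 kcal/mol in electronic energy between the minima at the two ends of the path at ωB97M-V/def2-TZVP//B3LYP-D3(BJ)/def2-SVP in the gas phase. The two sides show a reaction energy of -38.1 kcal/mol in electronic energy between the separate, relaxed molecules of the two sides at ωB97M-V/def2-TZVP//B3LYP-D3(BJ)/def2-SVP in the gas phase. The blind forecast of -31.0 kcal/mol for the reaction energy in electronic energy between the separate, relaxed molecules of the two sides at ωB97M-V/def2-TZVP//B3LYP-D3(BJ)/def2-SVP in the gas phase was 7.1 kcal/mol too high.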